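Notes to self, the two reactions as drawn: `CC(=O)[N-:4]/[N+:3](C)=[N:8]/C.C[Se][CH:9]=[CH2:6]>>C[Se][C@@H:9]1[N:4](C(C)=O)[N:3](C)[N:8](C)[CH2:6]1` and `CC(=O)[N-:4]/[N+:3](C)=[N:8]/C.C1CC1[CH:9]=[CH2:6]>>CC(=O)[N:4]1[N:3](C)[N:8](C)[CH2:6][C@@H:9]1C1CC1`.

One class holds both reactions shown: taken from left to right as drawn, either one is a 1,3-dipolar cycloaddition of an azimine to an alkene.

Both reactions start from the same azimine, the nitrogen chain N4, N3, N8. N4 carries the acetyl group and the negative charge, N3 carries a methyl group and the positive charge, and N8 carries a methyl group and is drawn double-bonded to N3. Its partner on the left-hand side is an alkene with the double bond C6-C9: C6 is a methylene end, and C9 bears one hydrogen and the group that varies.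

The right-hand side of each reaction is one neutral molecule, a saturated five-membered ring of N4, N3, N8, C6 and C9. Two bonds form, N8-C6 and N4-C9. N8-N3 drops to a single bond, C6-C9 drops to a single bond, and the formal charges on N3 and N4 are gone.

The changed group stands on C9, an atom whose bonds change: an alkene carbon on the left-hand side, a ring carbon bonded to N4 on the right-hand side. In the methylseleno member, selenium is bonded to C9 and the group's methyl carbon lies one atom further out. In the cyclopropyl member, one carbon of a three-membered ring is bonded to C9 and the ring's other two carbons lie further out.

Reactants and products keep the structures optimised at B3LYP-D3(BJ)/def2-SVP, at whichever level their energy is computed; which member has the lower, that is the more negative, reaction energy is said only for differences above 1.0 kcal/mol; one definition serves both members: right-hand side less left-hand side, taken between the separate, relaxed molecules of the two sides; neither the kind of energy nor the medium changes: each number is an electronic reaction energy in the gas phase.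

Taken at B3LYP-D3(BJ)/def2-SVP, the reaction energy is -45.3 kcal/mol in the methylseleno member's case and -51.8 kcal/mol in the cyclopropyl member's; the difference comes to 6.5 kcal/mol, and the lower value belongs to the cyclopropyl member.

The reaction energies at ωB97M-V/def2-TZVP are -46.8 kcal/mol (the methylseleno member) and -53.5 kcal/mol (the cyclopropyl member): the cyclopropyl member is lower in reaction energy by 6.7 kcal/mol.

On paper, the cyclopropyl member's reaction forwards and the methylseleno member's backwards add up to an exchange, whose energy is the cyclopropyl member's reaction energy less the methylseleno member's.

The shifts from B3LYP-D3(BJ)/def2-SVP to ωB97M-V/def2-TZVP are -1.5 kcal/mol (the methylseleno member) and -1.7 kcal/mol (the cyclopropyl member): the difference goes from -6.5 kcal/mol to -6.7 kcal/mol, a change of 0.2 kcal/mol.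

In this class, where 289 pairs of 214 reactions are counted, a pair's difference changes by a median of 0.8 kcal/mol, against 1.4 kcal/mol for a reaction energy alone, both as sizes; in eight pairs out of ten the change is 1.4 kcal/mol or less; ranking is possible at B3LYP-D3(BJ)/def2-SVP for 224 pairs: at ωB97M-V/def2-TZVP the ranking comes out the same in 203, opposite in none, too close to call in 21; this pair was itself counted.

On a further pair from this class, the difference at B3LYP-D3(BJ)/def2-SVP is kept as the estimate at ωB97M-V/def2-TZVP, with 1.4 kcal/mol either way covering eight cases out of ten; of the 224 ranked pairs the ranking survives in 203; single reaction energies are shifted more, but less than twice as much: 1.4 kcal/mol against 0.8 kcal/mol in the median; agreement between the two settings is counted; the accuracy of either level is a separate matter.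

This pair's own difference changes by 0.2 kcal/mol between the two settings, within the rule's 1.4 kcal/mol; at B3LYP-D3(BJ)/def2-SVP as at ωB97M-V/def2-TZVP, the lower reaction energy belongs to the cyclopropyl member.

How often such an estimate holds was counted on some computed cases of the class; for further cases it may hold less often.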